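How high is the barrier when this iridium hydride meets this ketone? A full answer starts from the drawing, which pairs an iridium hydride complex with a benzothiazolyl ketone: `c1ccc(CCCCC[C:3](c2nc3ccccc3s2)=[O:5])cc1.[IrH+:7]<-1<-2<-3<-45(<-[c]6(C)[c]4([c]1(C)[c]2([c-]63C)C)C)<-[NH2:1]CC[N:2]5S(=O)(C)=O>>c1ccc(CCCCC[C@@H:3](c2nc3ccccc3s2)[OH:5])cc1.[Ir+:7]<-1<-2<-3<-45(<-[c]6(C)[c]4([c]1([c-]3(C)[c]26C)C)C)[NH:1]CC[N:2]5S(=O)(C)=O`. In kind, the step is a transfer of two hydrogens, one from iridium and one from nitrogen, to a carbonyl group. By the drawing, C3-H7 and O5-H1 form, and Ir7-H7 and N1-H1 break. Both energies and geometries rest on the neural network potential OrbMol v2. An arrow in the drawing shows a ligand atom that lends electrons to the metal, and arrows from neighbouring carbons stand for one side-on hold. The ligands on Ir7 at the start include pentamethylcyclopentadienyl and a mesylated ethylenediamine. On the metal sits the hydrogen H7, while the hydrogen H1 sits on N1 and a methylsulfonyl group on N2. The atom C3 carries O5, the fused benzothiazole ring and a chain of methylene groups ending in a phenyl ring. The whole is neutral, as the charges drawn on the metal and on its ring cancel.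

The forecaster saw the drawing, the kind of step, the method and a note on the starting form, but no number. The forecaster reasoned that the five methyl groups of the ring ligand pushed electron density onto iridium and made H7 a strong hydride donor, while the sulfonyl group on N2 sharpened the acidity of H1. It judged the ketone activated, as the electron-poor fused ring made C3 strongly electrophilic, and it gave the chain ending in phenyl little weight. It took the start to be a complex held by a hydrogen bond between O5 and H1, which stabilised that minimum and raised the barrier a little. It pictured a concerted, asynchronous passage in which the hydride led and the proton lagged, through an early to central saddle point with H7 still far from C3 and Ir7-H7 only moderately stretched. With such an activated acceptor, it settled on a low barrier. For the energy balance, it weighed the gain from reducing the carbonyl against the cost of forming the unsaturated amido centre, helped by nitrogen donation and a retained hydrogen bond from the alcohol, and it committed to a slightly downhill step.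

The geometry of the calculation comes first. At the start and at the end the two molecules make up one complex. In the arrangement computed, the aromatic ring on C3 faces the ring ligand of Ir7. The hydride still bridges metal and carbon at the saddle point, nearer to carbon, while the proton is on the move. Ir7-H7 is 1.60 Å before the step and 1.93 Å at the saddle, and N1-H1 is 1.02 Å before the step and 1.13 Å in the transition state. At the transition state C3-H7 is 1.24 Å, after the step 1.10 Å, and after the step O5-H1 comes to 0.98 Å. No length is given for O5-H1 in the transition state, where the method is less sure. The angle N1-H1-O5 is 165° in the transition structure. O5-C3 measures 1.32 Å in the transition state, against 1.22 Å before the step and 1.41 Å after the step. Ir7-N1 comes to 2.10 Å at the saddle point, against 2.14 Å before the step and 1.97 Å after the step, and Ir7-N2 stands at 2.08 Å at the saddle point, against 2.13 Å before the step and 2.02 Å after the step. The guess for C3-H7 at the transition state, 1.60 Å, proved 0.36 Å too long, and the guess for Ir7-H7 at the transition state, 1.72 Å, ended up 0.21 Å too short.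

The energies complete the answer. OrbMol v2 was fitted to ωB97M-V/def2-TZVPD, and a small network trained at this level on similar steps corrected its electronic energies. Electronic energies include no zero-point energy, and a hydrogen moves in this step. The scale is gas-phase electronic energy, from the starting minimum. The step climbs over a barrier that comes to 18.0 kcal/mol. The barrier starts from a single conformer and arrangement of the partners, and a lower one is not ruled out. The second minimum sits 3.5 kcal/mol above the first. The end complex returns over a barrier that comes to 14.5 kcal/mol for the way back. On the barrier the forecaster gave 9.0 kcal/mol, which is 9.0 kcal/mol too low. On the end minus the start the forecaster offered -1.0 kcal/mol, which is 4.5 kcal/mol too low. Just this step of the cycle was computed.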